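Which bonds have to be made and which have to be broken? Read them off the reaction: `C[C@H]1C[O:1][C@@H:2](C)[CH2:4]1>>CC(C[O+:1]=[C-:2]C)[CH3:4]`. Its class: steps of two public data sets, computed anew, in which bonds between the same elements form, break and change their order in the same pattern.

Start with the reactant. You can read it as a saturated five-membered ring of one oxygen, O1, and four carbons, with no formal charge on any atom. C2 is bonded to O1 and to C4, and it carries a methyl group and the hydrogen H2. C4 is a ring methylene. Its other ring neighbour is an unlabelled carbon that carries the other methyl group. O1 reaches that same carbon through an unlabelled ring methylene. As drawn, the reactant has two stereocentres: C2 and the methyl-bearing unlabelled carbon.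

What has to change? One bond forms, C4-H2. Two bonds break, C2-H2 and C2-C4. The fourth change lies on O1-C2, which rises to a double bond. Where does the ring go? Breaking C2-C4 opens it, and H2 passes from C2 to C4.

What is new in the product? It is an open chain with no stereocentre drawn. C4 is now a methyl carbon that holds the former H2, and the unlabelled carbon it hangs on bears two methyl groups and the methylene leading to O1. O1 carries a formal positive charge. C2 carries a formal negative charge, holds no hydrogen, and keeps its methyl group beside the double bond to O1.

And the saddle point? Three of the four named atoms form a ring there, and a bond that changes lies outside it.

Electronic energies in the gas phase, barriers from the minimum at the reactant end of the path; both levels on geometries from B3LYP-D3(BJ)/def2-SVP. At B3LYP/def2-SVP this step's barrier is 86.8 kcal/mol, at B3LYP-D3(BJ)/def2-SVP 86.0 kcal/mol: a move by -0.8 kcal/mol. In its class, 223 steps computed alike, the same change comes to -0.3 kcal/mol in the median and to between -0.6 kcal/mol and +0.2 kcal/mol in eight of ten: this step lies under the lower end of that span. A small median move, -0.3 kcal/mol: what counts on a next step of this class computed alike is the allowance, 0.5 kcal/mol around the barrier at B3LYP/def2-SVP with the median added: it held in eight of ten or more of these steps. For this step too the sum came within the allowance: 86.5 kcal/mol, 0.5 kcal/mol from its barrier at B3LYP-D3(BJ)/def2-SVP; that allowance is the span's longer side: a step can lie beyond the nearer end of the span and within the allowance; taken as it is, the barrier at B3LYP/def2-SVP misses that at B3LYP-D3(BJ)/def2-SVP by 0.8 kcal/mol; this step is itself among the 223 steps counted.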